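`Cc1cc(CC(C)C)c[c:4]([N:2]=[N+:9]=[N-:7])[n:3]1`

Exam question: when the azide chain on C4 closes onto N3, where on the path does the transition state lie, and how high is the barrier?

The bond to be made is N3-N7, and no bond has to be broken, in the reaction as drawn: `Cc1cc(CC(C)C)c[c:4]([N:2]=[N+:9]=[N-:7])[n:3]1>>Cc1cc(CC(C)C)c[c:4]2[n:2][n:9][n:7][n:3]12`. The reactant `Cc1cc(CC(C)C)c[c:4]([N:2]=[N+:9]=[N-:7])[n:3]1` is built on a six-membered ring that contains the nitrogen N3. C4 is a ring carbon bonded to N3, and it carries a chain of three nitrogens, attached through N2. N2 is bonded to N9, and N9 to the end atom N7. C4-N2 is drawn as a single bond in this structure, and N9-N7 as a double bond. N9 bears a formal positive charge and N7 a formal negative charge, and the two cancel. The other ring carbon bonded to N3 carries a methyl group, and the ring carbon opposite N3 carries an isobutyl group.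

The atoms N3, C4, N2, N9 and N7 form an open chain of five, so a bond between its two ends gives a five-membered ring. The product `Cc1cc(CC(C)C)c[c:4]2[n:2][n:9][n:7][n:3]12` is drawn with exactly this ring, which shares the atoms C4 and N3 with the six-membered ring, and its formula carries zero formal charges. Both of its rings are fused through those two atoms.

As drawn, from left to right, this step is an azide-tetrazole ring closure.

For the path, what follows is electronic energy at B3LYP-D3(BJ)/def2-SVP in the gas phase, with each barrier counted from the minimum at the reactant end of the path, wherever nothing else is named. For the bonds, charges are IAO charges and bond orders are Wiberg bond orders in the IAO basis. Along the path the bonds change in one stage.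

The bond to look at along the path is N3-N7: 23% into the stretch of the path in which the bonds change, the electronic energy at B3LYP-D3(BJ)/def2-SVP in the gas phase stands at 17.7 kcal/mol above the minimum at the reactant end of the path; N3-N7 is 2.24 Å long (bond order 0.21).

Where does the transition state lie? The transition state is reached at 46% of the stretch of the path in which the bonds change. How far has the bond change come at that point? Judged by how far the bond change has come at the transition state, 35% (under 40% early, over 60% late), the transition state is early; the per cent of the stretch says where it lies on the way, which is another measure.

How high is this transition state? The calculation gives a barrier that comes to 19.4 kcal/mol above the minimum at the reactant end of the path, in electronic energy at B3LYP-D3(BJ)/def2-SVP in the gas phase. Beside it stands a barrier that comes to 19.3 kcal/mol above the minimum at the reactant end of the path, in electronic energy at ωB97M-V/def2-TZVP//B3LYP-D3(BJ)/def2-SVP in the gas phase.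

At which point of the stretch is N3-N7 at the midpoint of its change? N3-N7 reaches half of its change at 60% of the stretch of the path in which the bonds change.

N3 and N7 are again the atoms to look at: 77% into the stretch of the path in which the bonds change, the electronic energy at B3LYP-D3(BJ)/def2-SVP in the gas phase stands at 13.6 kcal/mol above the minimum at the reactant end of the path; N3-N7 is 1.66 Å long (bond order 0.83).

The path goes on beyond the point at 77% of that stretch: the energy there is still 14.6 kcal/mol above the minimum at the product end of the path. The step as a whole carries a reaction energy that comes to -1.0 kcal/mol between the minima at the two ends of the path, in electronic energy at B3LYP-D3(BJ)/def2-SVP in the gas phase.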